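`[N-:4]=[N+:2]=[O:6].CC(C)(C)O/[CH:5]=[CH:7]\C`

Two bonds have to be made, O6-C5 and N4-C7, and none is broken outright, in this reaction: `[N-:4]=[N+:2]=[O:6].CC(C)(C)O/[CH:5]=[CH:7]\C>>CC(C)(C)O[C@@H:5]1[O:6][N:2]=[N:4][C@@H:7]1C`. As drawn, from left to right, this step is a 1,3-dipolar cycloaddition of nitrous oxide to an alkene. On the left stands nitrous oxide, `[N-:4]=[N+:2]=[O:6]`, a chain of three atoms with N2 in the middle, a positive formal charge on N2 and a negative formal charge on N4. Its partner is the alkene `CC(C)(C)O/[CH:5]=[CH:7]\C`, with a double bond between C5 and C7 and one hydrogen on each of these two carbons. C5 carries a tert-butoxy group through its oxygen, C7 carries a methyl group, and the two groups are drawn cis across the double bond. On the right stands a single molecule, `CC(C)(C)O[C@@H:5]1[O:6][N:2]=[N:4][C@@H:7]1C`, a five-membered ring with no formal charges that runs O6, N2, N4, C7, C5 and back to O6. O6-N2 drops to a single bond, and C5-C7 drops to a single bond. Inside the ring, N2 and N4 are joined by a double bond. C5 now bears two oxygens, O6 and the tert-butoxy oxygen, while C7 bears N4 and the methyl group. Both carbons are drawn as stereocentres with a defined configuration. All energies are electronic energies in the gas phase; the two levels differ in how the energy is computed, not in the structures: the geometries are those of B3LYP-D3(BJ)/def2-SVP; by reaction energy is meant the difference between the separate, relaxed molecules of the two sides. This step's reaction energy is -7.6 kcal/mol at B3LYP/def2-SVP and -12.3 kcal/mol at B3LYP-D3(BJ)/def2-SVP, a shift of -4.7 kcal/mol. In this class, with 284 steps counted, the median shift is -5.0 kcal/mol, with eight of ten between -6.1 kcal/mol and -4.0 kcal/mol; this step, one of those counted, lies inside that span. For a further step of this class, take 5.0 kcal/mol off its reaction energy at B3LYP/def2-SVP to estimate the one at B3LYP-D3(BJ)/def2-SVP, allowing 1.1 kcal/mol, that span's farthest reach from its median; the margin is on the shift between the two levels alone, not on how accurate either level is. Worked on this step, -7.6 kcal/mol less 5.0 kcal/mol makes -12.6 kcal/mol; the calculation at B3LYP-D3(BJ)/def2-SVP has -12.3 kcal/mol; the two values lie 0.3 kcal/mol apart, inside the margin; if the 5.0 kcal/mol is left out, the gap comes to 4.7 kcal/mol.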